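The bonds that have to be made and broken stand in the labelled reaction `C[C@@H:9](c1cccc(C#N)c1)[c:3]1[n:5][o:1][c:4](=O)[o:8]1>>C[C@@H:9](c1cccc(C#N)c1)[N:5]=[C:3]=[O:8].O=[C:4]=[O:1]`. The step drawn here, read from left to right, is a loss of carbon dioxide from a dioxazolone to an isocyanate (the Lossen type). One bond forms, C9-N5, and three break: C9-C3, N5-O1 and C4-O8. The reactant `C[C@@H:9](c1cccc(C#N)c1)[c:3]1[n:5][o:1][c:4](=O)[o:8]1` is built around a five-membered ring. Going round that ring, C3 is bonded to N5, N5 to O1, O1 to C4, C4 to O8, and O8 back to C3. C4 carries a carbonyl oxygen outside the ring, and C3 carries C9, the one ring substituent. C9 is a stereocentre with four different partners: C3, a hydrogen, a methyl group, and a benzene ring that has a cyano group meta to C9. The product side consists of two separate molecules, with each ring atom ending up in one of them. C3, N5 and O8 belong to the isocyanate `C[C@H:9]([N:5]=[C:3]=[O:8])c1cccc(C#N)c1`, and C4 and O1 belong to carbon dioxide `O=[C:4]=[O:1]`. In the isocyanate, N5 stands between C9 and C3, and C3 has only N5 and O8 as partners; C3-O8 rises to a double bond. In carbon dioxide, C4 has just two partners, O1 and its former carbonyl oxygen, and O1-C4 rises to a double bond. C9 passes from C3 to N5, and in the two drawings N5 occupies at the stereocentre the position that C3 occupies in the reactant. Only the level of the energy changes: the geometries are those of B3LYP-D3(BJ)/def2-SVP; a reaction energy is the difference between the separate, relaxed molecules of the two sides; electronic energies in the gas phase are used throughout. From M06-2X/def2-TZVP to ωB97M-V/def2-TZVP this step's reaction energy goes from -39.2 kcal/mol to -37.5 kcal/mol; that is a shift of +1.7 kcal/mol. Over 256 counted steps of this class, the shift has a median of +1.6 kcal/mol, eight of ten from +1.4 kcal/mol to +1.9 kcal/mol; among those counted, this step lies inside that span. With a further step of this class in hand, the reaction energy at ωB97M-V/def2-TZVP is estimated as the one at M06-2X/def2-TZVP plus 1.6 kcal/mol, give or take 0.3 kcal/mol, as far as that span reaches from the median; it is the shift's spread that the margin measures: how near either level comes to the true value is another matter. This step by the rule: -39.2 kcal/mol plus 1.6 kcal/mol comes to -37.6 kcal/mol; the calculation at ωB97M-V/def2-TZVP has -37.5 kcal/mol; 0.1 kcal/mol apart, inside the margin.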